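In the reaction as drawn, `C1CCC(/[CH:7]=[S+:3]/[O-:8])C1.C[C:5]#[C:4]Br>>C[C:5]1=[C:4](Br)[C@@H:7](C2CCCC2)[S:3][O:8]1`, a cyclopentyl group and one hydrogen sit on C7, which is doubly bonded to S3, and S3 carries O8; in the other molecule a bromine sits on C4 and a methyl group on C5, and these two carbons are joined by a triple bond. As drawn, from left to right, this step is a 1,3-dipolar cycloaddition of a sulfine (a thiocarbonyl oxide) to an alkyne. The sulfine carries a formal positive charge on S3 and a formal negative charge on O8, and C7, S3 and O8 make an open chain of three atoms. Its cyclopentane ring is attached to C7 through one ring carbon and has no other substituent. The alkyne offers the two ends of its triple bond, C4 and C5, as reacting atoms, and neither the bromine nor the methyl group is part of a bond that changes. Two bonds form: C7-C4 joins the carbon of the sulfine to the alkyne carbon that bears bromine, and O8-C5 joins the oxygen of the sulfine to the alkyne carbon that bears the methyl group. The C7-S3 bond drops to a single bond, and C4-C5 drops to a double bond. At the saddle point the reacting atoms C7, S3, O8, C5 and C4 form a ring of five atoms. New in the product is a five-membered ring with no formal charges: C4 bears bromine, C5 bears the methyl group and O8, and C7 is a stereocentre bearing hydrogen, the cyclopentyl group, C4 and S3, drawn in one configuration. On geometries from B3LYP-D3(BJ)/def2-SVP throughout: electronic energies in the gas phase, with barriers from the separated molecules. At B3LYP-D3(BJ)/def2-SVP this step's barrier is 9.6 kcal/mol, at B3LYP-D3(BJ)/def2-TZVP 17.7 kcal/mol: a move by +8.1 kcal/mol. Over 511 steps of the class, computed alike, that change has a median of +8.2 kcal/mol; its middle eight tenths run from +6.9 kcal/mol to +9.8 kcal/mol: this step lies inside that span. What to allow for on a next step of this class computed alike: 1.6 kcal/mol around the barrier at B3LYP-D3(BJ)/def2-SVP with the class's median added, as in eight of ten or more of these steps. Tried on this step: 17.8 kcal/mol expected, 17.7 kcal/mol found at B3LYP-D3(BJ)/def2-TZVP: off by 0.1 kcal/mol, inside the allowance.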